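What exactly changes in this molecule, bond by bond?

Start with the groups around the reacting atoms in the drawing: `CC(=O)OC[C:9]1=[C:4](Cl)[C:2](=[O:7])[C:6](=[O:10])[O:3]1>>CC(=O)OC[C:9]([C:4](Cl)=[C:2]=[O:7])=[O:3].[C-:6]#[O+:10]`. C6 carries a doubly bonded oxygen, O10, and has O3 and C2 as its ring neighbours. C2 carries a doubly bonded oxygen of its own, O7, and is joined to C4, which bears a chlorine atom. O3 is joined to C9, which bears an acetoxymethyl group.

The step drawn here, read from left to right, is a loss of carbon monoxide from a furan-2,3-dione to an alpha-oxoketene.

The left side is a single molecule with a five-membered ring that holds one oxygen atom. The right side has two molecules, and the ring is open. O3-C6 and C6-C2 are gone, and no pair of atoms that was apart on the left is bonded on the right. C6 leaves with O10 as carbon monoxide, drawn with a triple bond, a negative formal charge on C6 and a positive one on O10. The other product is an open chain. In it, O3-C9 rises to a double bond, a ketone carbonyl, and C4-C9 drops to a single bond. C2-C4 rises to a double bond, and C2 has double bonds to both C4 and O7, the ketene group.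

Each reaction energy is taken between the separate, relaxed molecules of the two sides; the geometries come from B3LYP-D3(BJ)/def2-SVP and stay the same at both levels; the energies are electronic, in the gas phase.

From B3LYP-D3(BJ)/def2-SVP to ωB97M-V/def2-TZVP this step's reaction energy goes from 22.1 kcal/mol to 16.0 kcal/mol; that is a shift of -6.1 kcal/mol.

Within the class, over 350 counted steps, the median shift is -8.0 kcal/mol and eight of ten fall between -8.7 kcal/mol and -6.3 kcal/mol; among those counted, this step lies over that span.

As to a further step of the class, take 8.0 kcal/mol off its reaction energy at B3LYP-D3(BJ)/def2-SVP to estimate the one at ωB97M-V/def2-TZVP, give or take 1.7 kcal/mol, as far as that span reaches from the median; that margin is on the change of level alone.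

Applied to this step, the rule turns 22.1 kcal/mol into 14.1 kcal/mol (less 8.0 kcal/mol); the calculation at ωB97M-V/def2-TZVP has 16.0 kcal/mol, 1.9 kcal/mol away, outside the margin.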